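`CC[C:8](=[O:2])/[CH:5]=[C:7](/C)[O:4][C:9](=O)c1cccc(Cl)c1`

Read from the left, C8 carries an ethyl group and a double bond to O2, C5 carries one hydrogen, and C7 carries a methyl group and O4. O4 in turn bears the acyl carbon C9, which holds a carbonyl oxygen and a chlorophenyl ring. The step is drawn as `CC[C:8](=[O:2])/[CH:5]=[C:7](/C)[O:4][C:9](=O)c1cccc(Cl)c1>>CC/[C:8]([O:2][C:9](=O)c1cccc(Cl)c1)=[CH:5]/[C:7](C)=[O:4]`. The step drawn here, read from left to right, is a 1,5-shift of an acyl group between the two oxygens of an enol ester of a 1,3-dicarbonyl compound. On the right side, O2 bears C9, and C7 is a ketone carbon with a double bond to O4. O2-C9 forms and O4-C9 breaks, while C8-C5 and C7-O4 rise to double bonds and O2-C8 and C5-C7 drop to single bonds.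

The forecaster pictured O2 attacking C9 in a transition state with C9 between the two oxygens. It reasoned that C9 would have to pass through a charge-separated geometry. It judged the aryl ester carbonyl to be only moderately electrophilic. The intramolecular geometry should still keep the barrier beneath intermolecular values. The forecaster argued that the two sides would differ only in where the methyl and ethyl groups sit. It reasoned that such a swap would change the energy only slightly. It thought an ethyl group would stabilize a carbon-carbon double bond marginally better than a methyl group. Placing the ethyl group on the enol carbon C8 should make the reaction slightly downhill.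

Unless something else is named, an energy here is an electronic energy at ωB97M-V/def2-TZVP on geometries from B3LYP-D3(BJ)/def2-SVP in the gas phase, and a barrier is counted from the reactant at its lowest located minimum. The calculation arrives at a barrier of 15.8 kcal/mol in electronic energy above the reactant at its lowest located minimum at ωB97M-V/def2-TZVP//B3LYP-D3(BJ)/def2-SVP in the gas phase. The blind forecast of 25.0 kcal/mol for the barrier in electronic energy above the reactant at its lowest located minimum at ωB97M-V/def2-TZVP//B3LYP-D3(BJ)/def2-SVP in the gas phase came out 9.2 kcal/mol too high.

Zero-point energy is the vibrational energy that every molecule retains in its lowest vibrational state. With this term included, the saddle point stands at a barrier of 15.1 kcal/mol in electronic energy with zero-point energy above the reactant at its lowest located minimum at ωB97M-V/def2-TZVP//B3LYP-D3(BJ)/def2-SVP in the gas phase. Going from electronic energy to electronic energy with zero-point energy at B3LYP-D3(BJ)/def2-SVP in the gas phase moves the barrier, counted from the reactant at its lowest located minimum, by 0.6 kcal/mol, which counts as about the same. The next kind of energy, enthalpy, gives a barrier of 14.8 kcal/mol in enthalpy above the reactant at its lowest located minimum at ωB97M-V/def2-TZVP//B3LYP-D3(BJ)/def2-SVP in the gas phase. Free energy brings a barrier of 15.8 kcal/mol in free energy (harmonic, 1 atm) above the reactant at its lowest located minimum at ωB97M-V/def2-TZVP//B3LYP-D3(BJ)/def2-SVP in the gas phase. Going from electronic energy to free energy (harmonic, 1 atm) at B3LYP-D3(BJ)/def2-SVP in the gas phase moves the barrier, counted from the reactant at its lowest located minimum, by 0.1 kcal/mol, which counts as about the same. With the low modes treated after Grimme, the saddle point comes to a barrier of 15.7 kcal/mol in free energy (low modes after Grimme, 1 atm) above the reactant at its lowest located minimum at ωB97M-V/def2-TZVP//B3LYP-D3(BJ)/def2-SVP in the gas phase. A change of standard state gives a barrier of 15.8 kcal/mol in free energy (harmonic, 1 M) above the reactant at its lowest located minimum at ωB97M-V/def2-TZVP//B3LYP-D3(BJ)/def2-SVP in the gas phase. The same change, applied with the Grimme treatment, gives a barrier of 15.7 kcal/mol in free energy (low modes after Grimme, 1 M) above the reactant at its lowest located minimum at ωB97M-V/def2-TZVP//B3LYP-D3(BJ)/def2-SVP in the gas phase.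

The step leads to the product, the ester on O2. The path shows a reaction energy in electronic energy between the minima at the two ends of the path at B3LYP-D3(BJ)/def2-SVP in the gas phase that comes to 0.6 kcal/mol. The step has a reaction energy in electronic energy between the minima at the two ends of the path at ωB97M-V/def2-TZVP//B3LYP-D3(BJ)/def2-SVP in the gas phase that comes to 0.4 kcal/mol. The two sides show a reaction energy in electronic energy between the separate, relaxed molecules of the two sides at ωB97M-V/def2-TZVP//B3LYP-D3(BJ)/def2-SVP in the gas phase that comes to 0.4 kcal/mol. As to the balance between the two sides, the blind forecast of -1.0 kcal/mol for the reaction energy in electronic energy between the separate, relaxed molecules of the two sides at ωB97M-V/def2-TZVP//B3LYP-D3(BJ)/def2-SVP in the gas phase came out 1.4 kcal/mol too low, which counts as a hit.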